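Drawn with its labels, the step is `C/[C:5]([CH3:7])=[CH:3]/[C:9](C)=[N:8]/c1ccc(C#N)cc1>>C[C:5](=[CH2:7])/[CH:3]=[C:9](/C)[NH:8]c1ccc(C#N)cc1`. N8 carries a benzene ring, and a cyano group stands para to N8 on that ring. C9, next to N8, carries a methyl group. C3 carries one hydrogen. C5 carries a methyl group that has no label, and C7 is a second methyl carbon on C5, holding H7.

As drawn, from left to right, this step is a [1,5] sigmatropic shift of hydrogen from a methyl group, cis to the imine carbon and facing the lone pair of nitrogen, to the nitrogen of a 1-azadiene, giving a dienamine.

What is the molecule on the left? It is the imine `CC(C)=C/C(C)=N/c1ccc(C#N)cc1`. C9-N8 is drawn as a double bond, C5-C3 is drawn as a double bond, and the single bond C3-C9 joins the two.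

What is the molecule on the right? It is the dienamine `[CH2:7]=[C:5](C)/[CH:3]=[C:9](/C)[NH:8]c1ccc(C#N)cc1`. Here N8 holds the former H7, and C7 is a methylene end with two hydrogens. C7-C5 and C3-C9 are the two double bonds, joined by the single bond C5-C3, and N8 stands on C9 through a single bond.

Which bonds to hydrogen change? One bond forms, the N-H bond H7-N8, and one breaks, H7-C7. The two ends of the chain C7, C5, C3, C9, N8 exchange H7.

What becomes of the bonds along that chain? C7-C5 rises to a double bond. C5-C3 drops to a single bond. C3-C9 rises to a double bond. C9-N8 drops to a single bond.

Do the two sides differ in atoms or formal charge? Each side is one neutral molecule, and both hold the same atoms.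

Both reaction energies are taken between the reactant and the product, each at its lowest located minimum, the reactant side's energy being taken off the product side's; in this class one molecule becomes another; a single level serves throughout, B3LYP-D3(BJ)/def2-SVP in the gas phase, for geometries and harmonic frequencies too; each species counts as an ideal gas at 1 atm, 298.15 K. The electronic reaction energy of this step, 3.6 kcal/mol, becomes 5.9 kcal/mol in free energy: the correction amounts to +2.3 kcal/mol. +1.5 kcal/mol is the entropy term by itself: with the count of molecules unchanged, translation carries over and rotation nearly so; the rest of the correction, +0.8 kcal/mol, is zero-point energy and thermal enthalpy. Class aside, over 14,077 computed steps in which one molecule becomes another, none larger than 26 non-hydrogen atoms, the median of the corrections is 0.0 kcal/mol and four in five fall between -1.7 kcal/mol and +2.8 kcal/mol; a step of an unknown class can go by its electronic reaction energy alone, give or take 2.8 kcal/mol. In this one class 71 steps are counted: median correction +1.2 kcal/mol, four fifths of them between +0.7 kcal/mol and +2.0 kcal/mol; this step's own correction lies over that range. Knowing the class sharpens the estimate: add 1.2 kcal/mol to the electronic reaction energy of a further step to reach the one in free energy, margin 0.8 kcal/mol, that range's farthest reach from its median; such a margin covers the correction alone and says nothing of how accurate either reaction energy is. Worked on this step, the rule by the count of molecules keeps 3.6 kcal/mol; computed: 5.9 kcal/mol; 2.3 kcal/mol apart, inside the count's margin of 2.8 kcal/mol. Worked with the class's median, 3.6 kcal/mol plus 1.2 kcal/mol comes to 4.8 kcal/mol, 1.1 kcal/mol from the computed 5.9 kcal/mol, outside the class's margin of 0.8 kcal/mol; of the two the class's rule lands nearer.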